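`F[C:9]([CH:5]=[CH2:7])=[CH2:1].CC/[CH:4]=[CH:6]/C=O`

Six atoms make up the ring in which the bonds change: C1, C9, C5 and C7 come from one molecule, C4 and C6 from the other, and the ring runs C1, C9, C5, C7, C4, C6 and back to C1. The transition state is endo, with the aldehyde's carbonyl group s-cis to the C4-C6 double bond.

The four-carbon partner is the diene `F[C:9]([CH:5]=[CH2:7])=[CH2:1]`: two double bonds joined by a single bond. C1 and C7 are its two methylene ends, and C9 and C5 are its two inner carbons. The fluorine sits on C9, and C5 carries one hydrogen.

The other partner is the aldehyde `CC/[CH:4]=[CH:6]/C=O`, which supplies the alkene carbons C4 and C6. Each of these carries one hydrogen. C4 also bears an ethyl group and C6 bears the formyl group, and the two groups are trans across the double bond as drawn.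

In this one step, C7-C4 forms and C1-C6 forms, so each methylene end of the diene is joined to an alkene carbon. C9-C1 drops to a single bond, C7-C5 drops to a single bond, and C4-C6 drops to a single bond. C5-C9 rises to a double bond. Nothing breaks outright.

The product is the cyclohexene `CC[C@H:4]1[CH2:7][CH:5]=[C:9](F)[CH2:1][C@@H:6]1C=O`. Its ring consists of six carbons. The fluorine is still on C9, now a carbon of the new ring double bond, and C5 is the other carbon of that double bond. C1 and C7 are ring methylene groups. The ethyl group is on C4 and the formyl group on C6, so the two groups sit on neighbouring ring carbons, both of which are stereocentres as drawn. C1 stands between C6 and C9.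

This reaction's class has a card, which rests on 49 reactions of our own computing; each is, as drawn, a Diels-Alder reaction, and has a path that joins its two ends; all of them are computed here along the path that puts the dienophile's carbonyl, cyano or nitro group endo (under the diene, towards its two inner carbons) and places the carbon that bears it 1,3 to the diene's substituted carbon on the new ring, and pair a 2-substituted open-chain diene with an (E)-1,2-disubstituted alkene. A barrier counts from the separated molecules; all energies are electronic, at ωB97M-V/def2-TZVP//B3LYP-D3(BJ)/def2-SVP in the gas phase. The card's median barrier is 19.3 kcal/mol, and eight of ten of its barriers lie between 15.5 kcal/mol and 25.4 kcal/mol. How far such an estimate carries, the members show: left out in turn and given the median of the others, they are missed by 3.1 kcal/mol on the mean; for 37% of them the estimate lies within two kcal/mol. Made without this reaction, the estimate is 19.3 kcal/mol. Computed for this reaction itself, the barrier is 20.4 kcal/mol. Among the card's barriers this one lies inside the span that holds eight of ten. The estimate missed by 1.1 kcal/mol, too low; that is smaller than the card's mean error of 3.1 kcal/mol. At the saddle point, C7-C4: between 2.07 Å and 2.22 Å in eight of ten of the card's reactions, 2.15 Å by the card's estimate, 2.05 Å in the calculation; C1-C6: between 2.24 Å and 2.47 Å in eight of ten of the card's reactions, 2.32 Å by the card's estimate, 2.49 Å in the calculation. By how far its bonds have changed, this is an early transition state.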